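`CC/[CH:8]=[N+:1](/C)[O-:5].O=[N+]([O-])[CH:6]=[CH2:4]>>CC[C@@H:8]1[N:1](C)[O:5][C@H:6]([N+](=O)[O-])[CH2:4]1`

`CC/[CH:8]=[N+:1](/C)[O-:5].C[CH:6]=[CH2:4]>>CC[C@@H:8]1[N:1](C)[O:5][C@H:6](C)[CH2:4]1`

As drawn, from left to right, either reaction is a 1,3-dipolar cycloaddition of a nitrone to an alkene.

Single change between the two drawings: C6 carries a nitro group in the nitro member and a methyl group in the methyl member. Everything else is shared. The nitrone is the same molecule in each: C8 is doubly bonded to N1 and carries an ethyl group and one hydrogen, while N1 carries a methyl group and O5, with a formal plus on N1 and a formal minus on O5. The alkene partner has C4-C6 as its double bond: C4 is a bare methylene end, and C6 holds one hydrogen and the varied group. Nitroethene in the nitro member, propene in the methyl member.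

Two bonds form in each reaction: C8-C4 and O5-C6. No bond is drawn as breaking outright. C8-N1 drops to a single bond, and C4-C6 drops to a single bond. The formal charges on N1 and O5 are gone in the drawn product.

The varied group sits directly on a reacting atom: C6 is the alkene end that takes the new bond to O5.

Each product is a saturated five-membered ring, running O5, N1, C8, C4, C6, with the ring oxygen and nitrogen adjacent. N1 keeps its methyl group, C8 its ethyl group, and C6 the varied group.

The barriers are given in electronic energy, in the gas phase; which barrier is the lower is said only for gaps over 1.0 kcal/mol; no structure is optimised anew for either level: the geometries are those of B3LYP-D3(BJ)/def2-SVP; for either member a barrier is the height above the separated molecules.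

The nitro member comes to a barrier of 9.8 kcal/mol at B3LYP/def2-SVP, the methyl member to one of 16.3 kcal/mol, a gap of 6.5 kcal/mol with the nitro member as the lower.

At B3LYP-D3(BJ)/def2-SVP one finds a barrier of 2.0 kcal/mol for the nitro member and of 8.5 kcal/mol for the methyl member; the nitro member's is the lower by 6.5 kcal/mol.

The change from B3LYP/def2-SVP to B3LYP-D3(BJ)/def2-SVP moves the nitro member's barrier by -7.8 kcal/mol and the methyl member's by -7.8 kcal/mol: taken as the methyl member's barrier less the nitro member's, the gap is +6.5 kcal/mol before the change and after, the same to the tenth.

Among 348 counted pairs that 443 reactions of the class form, a single barrier moves by a median of 8.8 kcal/mol, the gap of a pair by a median of 0.5 kcal/mol, signs left aside; eight of ten gaps stay within 0.9 kcal/mol; the order that is called at B3LYP/def2-SVP, in 245 pairs, stands at B3LYP-D3(BJ)/def2-SVP in 228, is turned round in none and is too close to call in 17; this pair is one of those counted.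

Where a further pair of the class comes in, the gap at B3LYP/def2-SVP carries over to B3LYP-D3(BJ)/def2-SVP as it is, within 0.9 kcal/mol in eight cases of ten; a single barrier is another matter: its median move, 8.8 kcal/mol, is at least twice the gap's, 0.5 kcal/mol; what is counted is what the change of level does to a pair's gap, not the error of either level.

With 0.0 kcal/mol, the move of this pair's gap lies within the allowance of 0.9 kcal/mol; and the order stands: the lower barrier is the nitro member's at B3LYP/def2-SVP and at B3LYP-D3(BJ)/def2-SVP.

How often such an estimate holds was counted on some computed cases of the class; for further cases it may hold less often.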